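Notes to self, one step, labelled: `C[c:7]1nc[cH:4][n:6][n:9]1.C[C:5]#[C:8]C=O>>C[c:7]1nc[cH:4][c:5](C)[c:8]1C=O.[N:6]#[N:9]`. Groups at the reacting atoms as drawn: C7 carries a methyl group and has N9 as a ring neighbour, C4 carries a hydrogen and has N6 as a ring neighbour, C5 carries a methyl group, and C8 carries a formyl group.

As drawn, from left to right, this step is a Diels-Alder reaction of a triazine or pyridazine with an alkyne in which dinitrogen leaves in the same kinetic step. From the saddle point the path followed at this level leads down to the aromatic ring and dinitrogen and passes the bicyclic adduct's geometry without stopping at a minimum.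

On the left, `Cc1nccnn1` is the triazine: a six-membered ring with three nitrogens, where N6 and N9 are bonded to each other and the third nitrogen, unlabelled, stands between C7 and an unlabelled ring carbon. Its partner `C[C:5]#[C:8]C=O` is the alkyne, a four-carbon chain with a triple bond between C5 and C8. On the right, `C[c:5]1[cH:4]cn[c:7](C)[c:8]1C=O` is a pyridine, a six-membered ring whose one nitrogen is that unlabelled triazine nitrogen. Beside it stands `[N:6]#[N:9]`, dinitrogen, made of N6 and N9 joined by a triple bond. New on the product side are C7-C8 and C4-C5. Gone are C7-N9 and N6-C4. The labelled stretch of the new ring runs C7, C8, C5, C4, with the formyl group on C8 standing between the two methyl-bearing carbons C7 and C5.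

A reaction energy is the difference between the separate, relaxed molecules of the two sides; both levels are run on one set of geometries, from B3LYP-D3(BJ)/def2-SVP; the energies are electronic, in the gas phase. From B3LYP-D3(BJ)/def2-SVP to ωB97M-V/def2-TZVP this step's reaction energy goes from -96.9 kcal/mol to -99.3 kcal/mol, a shift of -2.4 kcal/mol. Within the class, over 156 counted steps, the median shift is -2.1 kcal/mol and eight of ten fall between -3.2 kcal/mol and -1.1 kcal/mol; this step, one of those counted, lies inside that span. With a further step of this class in hand, its reaction energy at B3LYP-D3(BJ)/def2-SVP less 2.1 kcal/mol stands for the one at ωB97M-V/def2-TZVP; 1.1 kcal/mol is the margin (how far that span reaches from its median); it is the shift's spread that the margin measures: how near either level comes to the true value is another matter. On this step: -96.9 kcal/mol less 2.1 kcal/mol gives -99.0 kcal/mol, where ωB97M-V/def2-TZVP gives -99.3 kcal/mol, a gap of 0.3 kcal/mol, inside the margin.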